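`[CH2:8]1[CH2:6][N:7]([c:4]2ncnc3sc(cc32)-c2ccc(cc2)C(F)(F)F)[CH2:2][CH2:1][N:5]1[S:3]([CH:9]=C)(=O)=O`

A: The part that moves is the piperazine ring, the path C8-C6-N7-C2-C1-N5 running round it. Here is the whole molecule. `[CH2:8]1[CH2:6][N:7]([c:4]2ncnc3sc(cc32)-c2ccc(cc2)C(F)(F)F)[CH2:2][CH2:1][N:5]1[S:3]([CH:9]=C)(=O)=O`

B: What sits on that ring?

A: N5 lies between C1 and C8 and carries a sulfonyl group through S3, and S3 holds a vinyl group through C9. N7 lies between C2 and C6 and is bonded to C4 of a pyrimidine ring fused to a thiophene. The thiophene bears a phenyl ring, with a trifluoromethyl group opposite its point of attachment.

B: What kind of step are we walking through?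

A: No bond forms or breaks: this is a piperazine ring passing out of its chair.

B: Where do the shapes and energies come from?

A: The neural network potential OrbMol v2 supplied both energies and geometries.

B: The drawing leaves the ring's shape open. Which forms stand at the ends of this step?

A: From the chair the ring passes to a twist-boat.

B: And N5, with its sulfonyl group, what does that nitrogen do along the way?

A: At the transition state the angle sum at N5 comes to 360°; it is about 350° in the chair and about 350° in the twist-boat.

B: Do the groups on the ring nitrogens stay still, or do they turn as the ring moves?

A: A turn about S3-N5 comes with the motion. The group joined through N7-C4 turns as well.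

B: What does the ring pay to get over the top?

A: Gas-phase electronic energy is meant, counted from the first minimum, except where stated. The ring makes a climb of 8.3 kcal/mol in electronic energy to the saddle point and faces a free energy barrier of 8.8 kcal/mol at 298 K (low modes treated after Grimme).

B: How firm is that figure?

A: The barrier comes from one starting conformer.

B: Where does the ring settle afterwards?

A: Counted from the start, the final form is 2.5 kcal/mol higher in electronic energy. In free energy at 298 K the end lies at 3.2 kcal/mol against the start.

B: What holds the ring in the twist-boat?

A: The ring meets a return barrier of 5.8 kcal/mol in electronic energy.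

B: What was the model behind these numbers built to follow?

A: The potential mimics ωB97M-V with def2-TZVPD.

B: Does this walk carry on to the other chair?

A: The step ends before the opposite chair, which was not computed.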